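The forecaster thought at once of a four-centre exchange. I keep that in mind and look at the structures myself.

The reactant is `C=[CH:4][CH2:5][C@@:1](N)(O)[NH:3]C`. C1 carries an amino group, a hydroxyl group, the methylamino nitrogen N3 and the methylene carbon C5. C5 is bonded to C4, and C4 is one end of a vinyl group. The products are `N[C:1](O)=[CH2:5]` and `C=[CH:4][NH:3]C`. I list what must change. N3-C4 forms. C5-C4 breaks. C1-N3 breaks. C1-C5 rises to a double bond. The reacting atoms make a ring of four atoms at the saddle point.

Now the forecaster's reasoning, step by step. The forecaster judged the vinyl double bond to be a spectator. It reasoned that a four-centre exchange of this kind should demand a large activation energy. The forecaster argued that the amino and hydroxyl groups on C1 could donate their lone pairs as the bond to N3 stretches. It reasoned that this donation should bring the barrier down somewhat against a plain hydrocarbon case. The forecaster concluded that the barrier would be high but not extreme. It expected C1-N3 to be substantially stretched at the transition state. It expected N3-C4 to be somewhat shorter than that. The forecaster pictured a geometry roughly between the two sides, and it guessed a central transition state.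

Now I look at the calculation. Geometry comes before anything else. The calculation gives a saddle point with 1.57 Å for N3-C4 and 1.61 Å for C5-C4 and 2.10 Å for C1-N3 at the transition state.

Next I want the bonding in that one picture. A word on terms: by bond order is meant the Wiberg bond order in the IAO basis, by charge the IAO charge, at B3LYP-D3(BJ)/def2-SVP on the data set's geometries. The calculation gives a bond order of 0.81 for N3-C4 at the transition state and a bond order of 0.34 for C1-N3. For the carbon-carbon bond that breaks it gives a bond order of 0.86 for C5-C4. On the shares of change: N3-C4 has made 70% of its change in bond order, and C1-N3 has made 66% of its change in bond order. For the third bond, C5-C4 has made 16% of its change in bond order. I note the comparison: at the transition state, C5-C4 is less advanced than N3-C4. The average matters for the look of the saddle point: on average the three forming and breaking bonds stand at 51% of their change in bond order at the transition state. The charges come next, and the calculation gives a charge of 0.40 e on C1 and a charge of -0.35 e on N3.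

Now I need energies. The convention is this: energies are given in electronic energy at B3LYP-D3/TZVP in the gas phase, unless something else is named, and a barrier is counted from the reactant as the data set optimised it on its own. The energies are the RGD1 data set's own, at B3LYP-D3/TZVP; the set assigned the saddle point to this reaction with a trained classifier and reports no path followed from it at a DFT level; bond orders and charges are ours, at B3LYP-D3(BJ)/def2-SVP on the data set's geometries. The calculation gives a 75.4 kcal/mol barrier in electronic energy at B3LYP-D3/TZVP in the gas phase (above the reactant as the data set optimised it on its own). For the balance of the two sides it gives an 18.8 kcal/mol reaction energy in electronic energy at B3LYP-D3/TZVP in the gas phase (between the molecules of the two sides, each as the data set optimised it on its own). For the way back it gives a 56.7 kcal/mol reverse barrier in electronic energy at B3LYP-D3/TZVP in the gas phase (above the separate products, each as the data set optimised it on its own).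

Verdicts, one item at a time. On the barrier: the blind forecast of 58.0 kcal/mol for the barrier in electronic energy at B3LYP-D3/TZVP in the gas phase (above the reactant as the data set optimised it on its own) came out 17.4 kcal/mol too low. On the forming bond: the blind forecast of 2.05 Å for N3-C4 at the transition state came out 0.48 Å too long. On the breaking bond to nitrogen: the forecast of 2.15 Å for C1-N3 came out 0.05 Å too long, which counts as a hit. On the position of the saddle point: the blind forecast that the transition state would be central holds: the transition state is central.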